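Start with what is attached where. The first partner, `C=C[C:5]#[N+:9][O-:2]`, carries a vinyl group on C5; C5 is triply bonded to N9, which bears the positive formal charge, and N9 is bonded to O2, which bears the negative one. The second partner, `CC[C:8](C(=O)OC)=[CH2:4]`, is an alkene. One end of it, C4, is a plain methylene carbon. The other end, C8, holds an ethyl group and a methyl ester group and has no hydrogen of its own.

The product is `C=C[C:5]1=[N:9][O:2][C@:8](CC)(C(=O)OC)[CH2:4]1`. In it C5 is joined to C4 and O2 is joined to C8, so a five-membered ring closes, made of C5, N9, O2, C8 and C4. C5-C4 forms and O2-C8 forms. In the drawing the triple bond between C5 and N9 ends as a double bond, and the alkene bond between C4 and C8 ends as a single bond. C8 becomes a carbon with four different neighbours: the ring oxygen, the ring methylene, the ethyl group and the ester group.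

For somebody who wants to use this ring closure, three questions are open. How high is the climb? Where on the way from the pair of partners to the ring does the top lie? And do the carbon-carbon bond and the carbon-oxygen bond close side by side, or one after the other?

Two conventions are needed to follow the path. On the energies, the level is B3LYP-D3(BJ)/def2-SVP in the gas phase and the energies are given in electronic energy, unless something else is named; a barrier is counted from the complex of the two partners. On the bonds, the bond orders are of Wiberg's kind, in the IAO basis.

Now walk from the reactant end. The things to watch are the two gaps that have to close, one at the methylene end of the alkene and one at its substituted end. In the calculation, 24% into the stretch of the path in which the bonds change, the electronic energy at B3LYP-D3(BJ)/def2-SVP in the gas phase stands at 11.0 kcal/mol above the complex of the two partners; C5-C4 is 2.24 Å long (bond order 0.25), O2-C8 is 2.48 Å long (0.13).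

The top of the path is the next thing to locate, and the transition state lies at 28% of the stretch of the path in which the bonds change. Its height comes out as a barrier of 11.1 kcal/mol in electronic energy above the complex of the two partners at B3LYP-D3(BJ)/def2-SVP in the gas phase. On the same geometries the second method yields a barrier of 14.5 kcal/mol in electronic energy above the complex of the two partners at ωB97M-V/def2-TZVP//B3LYP-D3(BJ)/def2-SVP in the gas phase.

Past the top, look again at the same two contacts and at the energy beside them. 49% into the stretch of the path in which the bonds change, the electronic energy at B3LYP-D3(BJ)/def2-SVP in the gas phase stands at 4.0 kcal/mol above the complex of the two partners; C5-C4 is 1.87 Å long (bond order 0.67), O2-C8 is 2.27 Å long (0.35).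

That leaves the question of sequence. It is settled by following both new bonds over the whole stretch, and the computed path shows that along the path O2-C8 lags behind C5-C4.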